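Two bonds have to be made in `C[C:4]#[N+:3][N-:9]c1ccccc1.CS[C:6]#[CH:7]>>CS[c:6]1[c:4](C)[n:3][n:9](-c2ccccc2)[cH:7]1`: C4-C6 and N9-C7. We see no bond that has to break outright. As drawn, from left to right, this step is a 1,3-dipolar cycloaddition of a nitrile imine to an alkyne.

Let us read the two partners atom by atom. In `C[C:4]#[N+:3][N-:9]c1ccccc1`, C4 carries the methyl group and a triple bond to N3. N3 carries a formal positive charge and a single bond to N9, and N9 carries a formal negative charge and the phenyl group. In `[CH:7]#[C:6]SC`, C6 carries the methylthio group, C7 carries a hydrogen, and a triple bond joins C6 to C7. The chain of C4, N3 and N9 has two ends, C4 and N9, and these are the atoms that must reach the alkyne: C4 goes to C6, and N9 goes to C7.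

The product `CS[c:6]1[cH:7][n:9](-c2ccccc2)[n:3][c:4]1C` has a five-membered ring. In it the methyl group stays on C4, the methylthio group on C6 and the phenyl group on N9. C4-N3 and C6-C7, triple bonds on the left, stand as ring bonds on the right.

We follow the path from the reactant end, one atom pair at a time, and our terms go up on the board now. What follows is electronic energy at B3LYP-D3(BJ)/def2-SVP in the gas phase, with each barrier counted from the complex of the two partners, wherever nothing else is named. The charges are IAO charges and the bond orders are of Wiberg's kind, in the IAO basis.

Take C4 and C6, and N9 and C7: the point at 3% of the stretch of the path in which the bonds change has an electronic energy at B3LYP-D3(BJ)/def2-SVP in the gas phase of 5.6 kcal/mol above the complex of the two partners, with 2.65 Å for C4-C6 (bond order 0.07), 2.55 Å for N9-C7 (0.08).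

Where does the transition state lie for the pair C4-C6 and N9-C7? The transition state comes at 22% of the stretch of the path in which the bonds change.

How far have C4-C6 and N9-C7 changed in bond order at the transition state? At the transition state the two forming bonds stand, on average, at 16% of their change in bond order; under 40% counts as early and over 60% as late, so it is early; the per cent of the stretch measures something else, the place on the way.

How high is the barrier to forming C4-C6 and N9-C7? The calculation gives a barrier that comes to 7.7 kcal/mol above the complex of the two partners, in electronic energy at B3LYP-D3(BJ)/def2-SVP in the gas phase. Right beside it stands a barrier that comes to 9.5 kcal/mol above the complex of the two partners, in electronic energy at ωB97M-V/def2-TZVP//B3LYP-D3(BJ)/def2-SVP in the gas phase.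

Along the path the bonds change in one stage.

Now we return to C4 and C6, and to N9 and C7: the point at 75% of the stretch of the path in which the bonds change has an electronic energy at B3LYP-D3(BJ)/def2-SVP in the gas phase of 43.2 kcal/mol below the complex of the two partners, with 1.65 Å for C4-C6 (bond order 0.98), 1.80 Å for N9-C7 (0.85).

From the point at 75% of that stretch the energy has 57.5 kcal/mol yet to fall to the minimum at the product end of the path. The step has a reaction energy that comes to -100.7 kcal/mol between the minima at the two ends of the path, in electronic energy at B3LYP-D3(BJ)/def2-SVP in the gas phase.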